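`C[C:8]#[N+:7][CH2-:2].CC[C:5](C1CC1)=[O:6]`

Two bonds have to be made, C8-C5 and C2-O6, and none is drawn as breaking, in the step `C[C:8]#[N+:7][CH2-:2].CC[C:5](C1CC1)=[O:6]>>CC[C@:5]1(C2CC2)[C:8](C)=[N:7][CH2:2][O:6]1`. The carbonyl bond C5-O6, drawn double on the left, drops to a single bond on the right, and C8-N7 drops from a triple to a double bond. One partner, `[CH2-:2][N+:7]#[C:8]C`, has a methyl group on C8; C8 is triply bonded to N7, which bears the formal positive charge, and N7 is singly bonded to C2, a methylene end with the formal negative charge. The other partner, `CC[C:5](=[O:6])C1CC1`, is a ketone: its carbonyl carbon C5 carries an ethyl group and a cyclopropyl ring, and O6 is the carbonyl oxygen. C8 and C2 are the two ends of the unit C8, N7, C2, so each of them takes on a new neighbour: C8 is to be joined to C5, and C2 to O6. The product, `CC[C@@:5]1(C2CC2)[O:6][CH2:2][N:7]=[C:8]1C`, holds a five-membered ring with one oxygen and one nitrogen in it, and it carries no formal charge. Read around that ring, the atoms run C5, C8, N7, C2, O6 and back to C5. As drawn, from left to right, this step is a 1,3-dipolar cycloaddition of a nitrile ylide to a carbonyl group.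

Open at this stage are the place of the transition state on the path, its height, and the progress of the bond changes there. For the energies that come next, unless something else is named, an energy here is an electronic energy at B3LYP-D3(BJ)/def2-SVP in the gas phase and a barrier is counted from the complex of the two partners. For the bonds, bond orders are Wiberg bond orders in the IAO basis. Along the path the bonds change in one stage. The pairs of atoms to look at along the path are C8 with C5 and C2 with O6. 24% of the way along the stretch of the path in which the bonds change, the electronic energy at B3LYP-D3(BJ)/def2-SVP in the gas phase lies 5.8 kcal/mol above the complex of the two partners; C8-C5 measures 2.38 Å (bond order 0.16), C2-O6 measures 2.77 Å (0.05).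

Where does the transition state lie? The transition state comes at 49% of the stretch of the path in which the bonds change. How high is the transition state? The calculation gives an 8.3 kcal/mol barrier at B3LYP-D3(BJ)/def2-SVP in the gas phase, in electronic energy, above the complex of the two partners, beside an 8.8 kcal/mol barrier at ωB97M-V/def2-TZVP//B3LYP-D3(BJ)/def2-SVP in the gas phase, in electronic energy, above the complex of the two partners. How far have the bond changes come at that point? Judged by how far the bond changes have come at the transition state, 29% on average (under 40% early, over 60% late), the transition state is early; the per cent of the stretch says where it lies on the way, which is another measure.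

Then C8, C5, C2 and O6 are again the atoms to look at. 74% of the way along the stretch of the path in which the bonds change, the electronic energy at B3LYP-D3(BJ)/def2-SVP in the gas phase lies 3.8 kcal/mol below the complex of the two partners; C8-C5 measures 1.72 Å (bond order 0.79), C2-O6 measures 2.08 Å (0.51). At 74% of that stretch the path is not yet at its end: the energy there lies 41.1 kcal/mol above the minimum at the product end of the path. The step has a reaction energy of -44.9 kcal/mol at B3LYP-D3(BJ)/def2-SVP in the gas phase, in electronic energy, between the minima at the two ends of the path. On the same geometries the more reliable ωB97M-V/def2-TZVP gives this step a reaction energy of -52.7 kcal/mol.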